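The ring `[cH:3]1[cH:1][n:6][n:9][cH:11][n:4]1` holds three nitrogens. Its carbon C11 sits between N9 and N4, and C1 has N6 on one side and C3 on the other. The alkene `CS[CH:10]=[CH2:2]` bears a methylthio group on C10, and its other end, C2, is a methylene carbon. Drawn as a whole, the step is `[cH:3]1[cH:1][n:6][n:9][cH:11][n:4]1.CS[CH:10]=[CH2:2]>>CS[C@@H:10]1[C@@H:1]2[CH:3]=[N:4][C@@H:11]([N:9]=[N:6]2)[CH2:2]1`. As drawn, from left to right, this step is a Diels-Alder reaction of an azine with an alkene. Two bonds form, C1-C10 and C11-C2, and C10-C2 drops to a single bond. In the drawn product, N6-N9 and C3-N4 are double bonds.

From these structures one would expect the ring to take up electrons from the sulfur-bearing alkene. Sulfur donation should make C2 the nucleophilic end of that alkene. The forecaster mistook C11, with its two flanking nitrogens, for the most electrophilic ring carbon, which in this ring is C3. The forecaster therefore expected C11-C2 to change before C1-C10. It expected one stage too, with one transition state and no intermediate, since the second bond should close smoothly once the first had formed. The forecaster also expected a central transition state, midway along the path and with both bonds partial. The forecaster guessed a barrier for the step from the mild heating that it thought such partners need.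

For the energies that come next, the level is B3LYP-D3(BJ)/def2-SVP in the gas phase and the energies are given in electronic energy, unless something else is named; a barrier is counted from the complex of the two partners. By bond order is meant the Wiberg bond order in the IAO basis.

Look at the atoms C1, C10, C11 and C2: at 5% of the stretch of the path in which the bonds change the electronic energy at B3LYP-D3(BJ)/def2-SVP in the gas phase is 9.9 kcal/mol above the complex of the two partners, with C1-C10 at 2.70 Å (bond order 0.05), C11-C2 at 2.49 Å (0.08).

How many stages does the path have? The blind forecast that the path would run in one stage holds: the path has a single stage.

Where does the transition state lie? The transition state comes at 50% of the stretch of the path in which the bonds change. The blind forecast that the transition state would be central holds: judged by how far the bond changes have come at the transition state, 43% on average (under 40% early, over 60% late), the transition state is central; the per cent of the stretch says where it lies on the way, which is another measure.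

Do C1-C10 and C11-C2 change together or one after the other? The blind forecast that C11-C2 would change before C1-C10 along the path has the numbers leaning for it: they put C11-C2 ahead, though not by enough on every measure for a firm call. At the transition state, C11-C2 is further along than C1-C10. Bond by bond, C11-C2 reaches half of its change at 48% of the stretch of the path in which the bonds change, and C1-C10 reaches half of its change at 64% of that stretch.

How high is the barrier? The calculation gives a barrier of 26.4 kcal/mol in electronic energy above the complex of the two partners at ωB97M-V/def2-TZVP//B3LYP-D3(BJ)/def2-SVP in the gas phase. On the path itself stands a barrier of 24.4 kcal/mol in electronic energy above the complex of the two partners at B3LYP-D3(BJ)/def2-SVP in the gas phase. The blind forecast of 19.0 kcal/mol for the barrier in electronic energy above the complex of the two partners at B3LYP-D3(BJ)/def2-SVP in the gas phase lies 5.4 kcal/mol under the calculated value.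

Turn again to C1-C10 and C11-C2: at 95% of the stretch of the path in which the bonds change the electronic energy at B3LYP-D3(BJ)/def2-SVP in the gas phase is 3.5 kcal/mol above the complex of the two partners, with C1-C10 at 1.78 Å (bond order 0.82), C11-C2 at 1.59 Å (0.92).

The point at 95% of that stretch is not the path's end: its energy stands 8.7 kcal/mol above the minimum at the product end of the path. Then comes a reaction energy in electronic energy between the minima at the two ends of the path at B3LYP-D3(BJ)/def2-SVP in the gas phase that comes to -5.2 kcal/mol. This step's reaction energy is better taken from ωB97M-V/def2-TZVP, which on the same geometries gives -11.1 kcal/mol.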